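`FC(F)(F)[C:1]1=[C:4](c2cccc(Cl)c2)[CH2:3][N:9]=[N:6][CH2:7]1`

Notes to self on this step. C1 carries the trifluoromethyl group and C4 carries the chlorophenyl ring, and these two carbons share the ring double bond. C3 sits on C4 and C7 sits on C1, so each substituted carbon has a methylene end next to it. C3 is bonded to N9, C7 is bonded to N6, and N9 and N6 are joined by a double bond. The ring is six-membered.

Drawn out, the step is `FC(F)(F)[C:1]1=[C:4](c2cccc(Cl)c2)[CH2:3][N:9]=[N:6][CH2:7]1>>FC(F)(F)[C:1]([C:4](c1cccc(Cl)c1)=[CH2:3])=[CH2:7].[N:9]#[N:6]`.

The step drawn here, read from left to right, is a retro-Diels-Alder loss of dinitrogen from a 3,6-dihydropyridazine to a diene.

Two bonds break, C3-N9 and C7-N6. N9 and N6 leave as dinitrogen. On the other side, C3 and C7 are the terminal methylene carbons of the diene, and C1 and C4 are its two inner carbons.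

From the structures one would expect a single concerted stage with both bonds stretched at one transition state. The forecaster reasoned, mistakenly, that the aryl ring on C4 should delocalize the allylic character developing at C3, which would make C3-N9 cheaper to stretch; in fact the aryl ring sits on the middle carbon of that allyl unit, where it cannot delocalize that character. The trifluoromethyl group on C1 was thought to stabilize nothing of that kind at C7, so C7-N6 should lag slightly. In the forecaster's view C3-N9 would change first. The forecaster reasoned that the strong release of energy on forming dinitrogen and a conjugated diene would place the transition state early. On the forecaster's premises, the barrier should then be that of a concerted extrusion with the aryl group aiding one end.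

Bookkeeping for what comes next: energies are given in electronic energy at B3LYP-D3(BJ)/def2-SVP in the gas phase, unless something else is named, and a barrier is counted from the minimum at the reactant end of the path. Also, by bond order is meant the Wiberg bond order in the IAO basis, by charge the IAO charge.

Look at C3-N9 and C7-N6 on the climb: 25% into the stretch of the path in which the bonds change, the electronic energy at B3LYP-D3(BJ)/def2-SVP in the gas phase stands at 10.4 kcal/mol above the minimum at the reactant end of the path; C3-N9 is 1.79 Å long (bond order 0.64), C7-N6 is 1.80 Å long (0.63).

Where does the transition state lie? The transition state lies at 29% of the stretch of the path in which the bonds change.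

For the height of that saddle point, the calculation gives a barrier of 10.6 kcal/mol in electronic energy above the minimum at the reactant end of the path at B3LYP-D3(BJ)/def2-SVP in the gas phase. Beside it stands a barrier of 12.9 kcal/mol in electronic energy above the minimum at the reactant end of the path at ωB97M-V/def2-TZVP//B3LYP-D3(BJ)/def2-SVP in the gas phase. On the height, the blind forecast of 24.0 kcal/mol for the barrier in electronic energy above the minimum at the reactant end of the path at B3LYP-D3(BJ)/def2-SVP in the gas phase came out 13.4 kcal/mol too high. The blind forecast that the transition state would be early does not hold: judged by how far the bond changes have come, the transition state is central.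

Do the two bonds move together or one after the other? C7-N6 and C3-N9 are about equally far along at the transition state. Counted by progress, C3-N9 reaches half of its change at 35% of the stretch of the path in which the bonds change, and C7-N6 reaches half of its change at 35% of that stretch. As for the sequence, the blind forecast that C3-N9 would change before C7-N6 along the path does not hold: along the path C7-N6 and C3-N9 change together. For the shape of the path, the forecast that the path would run in one stage holds: along the path the bonds change in one stage.

Back to C3-N9 and C7-N6 once more: 96% into the stretch of the path in which the bonds change, the electronic energy at B3LYP-D3(BJ)/def2-SVP in the gas phase stands at 18.6 kcal/mol below the minimum at the reactant end of the path; C3-N9 is 2.51 Å long (bond order 0.05), C7-N6 is 2.50 Å long (0.05).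

The point at 96% of that stretch is not the path's end: its energy stands 13.0 kcal/mol above the minimum at the product end of the path. The step as a whole has a reaction energy of -31.6 kcal/mol in electronic energy between the minima at the two ends of the path at B3LYP-D3(BJ)/def2-SVP in the gas phase. On the same geometries the more reliable ωB97M-V/def2-TZVP gives this step a reaction energy of -37.1 kcal/mol.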